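A: First look, structures only: `c1ccc(C/[CH:6]=[CH:7]/[O:4][CH2:3][C:9]#[CH:8])cc1>>c1ccc(C[C@H:6]([CH:8]=[C:9]=[CH2:3])[CH:7]=[O:4])cc1`. The forecaster pictured C6, C7, O4, C3, C9 and C8 as one cyclic array.

B: Before we follow that, what does the drawing itself say?

A: C6 carries a benzyl group and is double-bonded to C7. C7 is joined to O4, O4 to the methylene carbon C3, and C3 to the alkyne carbon C9. The partner of C9 is C8, which carries the terminal hydrogen. On the right, C6 is bonded to C8, and O4 has parted from C3. So C6-C8 forms and O4-C3 breaks. C7-O4 rises to a double bond and C6-C7 drops to a single bond. C3-C9 rises to a double bond, and C9-C8 goes from a triple to a double bond. C8, C9 and C3 end as an allene, while C7 and O4 end as an aldehyde group.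

B: Does the phenyl ring take part?

A: As drawn, the phenyl ring is the same on both sides. C6 ends with four different neighbours: a hydrogen, the benzyl group, the aldehyde carbon and the allene carbon.

A: The step drawn here, read from left to right, is a propargyl Claisen-type [3,3]-sigmatropic rearrangement to an allene.

B: What did the forecaster make of the height of the barrier?

A: The forecaster reasoned that the alkyne would be a poorer partner than a terminal alkene. It argued that the in-plane pi bond would have to be used. The benzyl group on C6 should leave the character of the step unchanged. All that should put the barrier at the upper end of what such rearrangements show.

B: And the two bonds that carry the change?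

A: The forecaster expected O4-C3 to be stretched at the transition state. It expected C6-C8 to be still long there.

B: What overall look did that give the structure?

A: The carbonyl should be only partly formed at that point, and both changing bonds should be partly developed. The forecaster concluded that the transition state would be central, neither reactant-like nor product-like.

B: Now the calculation. What kind of path does it trace?

A: The path has a single stage.

B: And the energies?

A: Unless something else is named, an energy here is an electronic energy at ωB97M-V/def2-TZVP on geometries from B3LYP-D3(BJ)/def2-SVP in the gas phase, and a barrier is counted from the minimum at the reactant end of the path. For the overall step the calculation has a -22.8 kcal/mol reaction energy in electronic energy between the minima at the two ends of the path at ωB97M-V/def2-TZVP//B3LYP-D3(BJ)/def2-SVP in the gas phase.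

B: How high is the climb?

A: Keeping the structures of the saddle point and of the minima on both sides as B3LYP-D3(BJ)/def2-SVP gave them, the barrier in electronic energy above the minimum at the reactant end of the path in the gas phase is 25.8 kcal/mol at B3LYP-D3(BJ)/def2-SVP, 24.6 kcal/mol at B3LYP-D3(BJ)/def2-TZVP, 30.6 kcal/mol at M06-2X/6-311+G(d,p), 26.5 kcal/mol at PBE0-D3(BJ)/def2-TZVP and 30.6 kcal/mol at ωB97M-V/def2-TZVP. The blind forecast of 31.0 kcal/mol for the barrier in electronic energy above the minimum at the reactant end of the path at ωB97M-V/def2-TZVP//B3LYP-D3(BJ)/def2-SVP in the gas phase came out 0.4 kcal/mol too high, which counts as a hit.

B: Take O4-C3, the bond that breaks.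

A: The optimised structures have O4-C3 at 1.42 Å at the reactant end of the path and O4-C3 at 1.83 Å at the transition state. The forecast of 1.92 Å for O4-C3 came out 0.09 Å too long, which counts as a hit.

B: And the new bond?

A: In the calculation it shows C6-C8 at 1.51 Å at the product end of the path, along with C6-C8 at 2.23 Å at the transition state. On that distance, the forecast of 2.20 Å for C6-C8 came out 0.03 Å too short, which counts as a hit.

B: What do the charges do at the two ends of the breaking bond?

A: Bond orders are Wiberg bond orders in the IAO basis and charges are IAO charges, at B3LYP-D3(BJ)/def2-SVP. The oxygen carries a charge of -0.33 e on O4 at the reactant end of the path, beside a charge of -0.40 e on O4 at the transition state. The methylene carbon carries a charge of -0.05 e on C3 at the reactant end of the path, beside a charge of -0.13 e on C3 at the transition state.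

B: And at the two carbons that join?

A: The calculation assigns a charge of -0.18 e on C6 at the reactant end of the path, beside a charge of -0.15 e on C6 at the transition state. Its partner has a charge of -0.21 e on C8 at the reactant end of the path, beside a charge of -0.17 e on C8 at the transition state.

B: Then the bond orders. Where do the two main bonds stand?

A: The computed structure has a bond order of 0.32 for C6-C8 and a bond order of 0.50 for O4-C3.

B: And the remaining bonds of the ring?

A: Those carry a bond order of 1.37 for C7-O4, a bond order of 1.37 for C3-C9 and a bond order of 1.48 for C6-C7. The former alkyne bond has a bond order of 2.45 for C9-C8.

B: How far has each main bond come?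

A: C6-C8 has made 32% of its change in bond order, and O4-C3 has made 47% of its change in bond order. On average the two forming and breaking bonds stand at 40% of their change in bond order, with a synchronicity of 0.81 at the transition state.

B: So what is the character of this transition state?

A: The blind forecast that the transition state would be central does not hold: this is an early transition state.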